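Student: Which bonds change on the way from `[CH3:1][NH:6][CH:8]=[O:5]` to `[H]/N=C/OC`?

Tutor: The bond to make is C1-O5 and the bond to break is C1-N6, as the labels show in `[O:5]=[CH:8][NH:6][CH3:1]>>[H]/[N:6]=[CH:8]/[O:5][CH3:1]`. The steps of one class all share one pattern of changing bonds between the same elements; in this step a carbon-oxygen bond forms, a carbon-nitrogen bond breaks, a carbon-nitrogen single bond becomes a double bond and a carbon-oxygen double bond becomes a single bond; the members are steps that start from one molecule, taken from two public data sets and computed anew. Of a structure only the changing bonds, and which of them have an atom in common, decide on membership; 10 non-hydrogen atoms is the largest member's size.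

Now take the atoms one at a time. The starting molecule is a formamide with a methyl group on its nitrogen, and its four heavy atoms are exactly the four reacting atoms. C1 is the methyl carbon: it bears three hydrogens, and its one bond to a heavy atom runs to N6. N6 bears one hydrogen and stands between C1 and C8. C8 is the carbonyl carbon: it bears one hydrogen, has a single bond to N6 and a double bond to O5. O5 is the carbonyl oxygen, bonded to C8 alone. The heavy atoms make an open chain, with C1 at one end and O5 at the other. C1 is the atom common to the bond made and the bond broken, and C8 is the atom common to the other two changing bonds. At the saddle point C1, N6, C8 and O5 form a ring of four atoms. In the product C1-O5 is the new bond, N6-C8 rises to a double bond and C8-O5 drops to a single bond. O5 now bears the methyl group, and N6 bears its hydrogen and the double bond to C8.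

B3LYP-D3(BJ)/def2-SVP for energies, geometries and harmonic frequencies alike, an ideal gas at 298.15 K and 1 atm; in this class one molecule passes through the saddle point, and barriers count from the minimum at the reactant end of the path. Three terms lead from the electronic barrier to the free energy of activation: zero-point energy, thermal enthalpy, and minus the temperature times the entropy, each as a change. This step has an electronic barrier of 74.7 kcal/mol; in free energy it stands at 72.4 kcal/mol: a correction of -2.3 kcal/mol. Four in five of 111 counted steps of the class show a correction from -3.1 kcal/mol to -1.1 kcal/mol, median -2.3 kcal/mol; this step's correction lies inside that range. For a further step of the class: its electronic barrier less 2.3 kcal/mol, margin 1.2 kcal/mol: enough in at least four of five counted steps. Here: 74.7 kcal/mol less 2.3 kcal/mol leaves 72.4 kcal/mol, against 72.4 kcal/mol computed: 0.0 kcal/mol apart, inside the margin.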